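How far along its path does the saddle point of this step lie, and where does that place stand among the steps of its class?

At the reactant end of the path, before any bond has started to change, there are two separate molecules, each with its drawn bonds whole. The reaction as drawn is `N#CC[C:6](CC#N)=[S+:8][O-:1].c1coc([C:4]#[CH:5])n1>>N#CC[C:6]1(CC#N)[S:8][O:1][CH:5]=[C:4]1c1ncco1`. As drawn, from left to right, this step is a 1,3-dipolar cycloaddition of a sulfine (a thiocarbonyl oxide) to an alkyne.

The sulfine is `N#CC[C:6](CC#N)=[S+:8][O-:1]`. Its central carbon, C6, carries no hydrogen: it bears two cyanomethyl groups, each a methylene with a cyano group at its end, and it is doubly bonded to S8. S8 holds the formal positive charge and is singly bonded to O1, which holds the formal negative charge. The chain C6, S8, O1 is the reacting part of this molecule, with C6 and O1 as its two ends. Each cyano group stands one methylene away from C6.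

The alkyne is `c1coc([C:4]#[CH:5])n1`. Its triple bond joins C4 and C5. C5 is the terminal carbon and bears one hydrogen. C4 bears an oxazole ring, joined through the ring carbon that lies between the ring oxygen and the ring nitrogen, so both of these heteroatoms stand two bonds from C4.

Reading across the arrow, two bonds form: C6-C4 and O1-C5. The carbon end of the sulfine thus goes to the alkyne carbon with the oxazole ring, and the oxygen end goes to the alkyne carbon with the hydrogen. C6-S8 drops to a single bond, and C4-C5 drops to a double bond. S8-O1 is drawn single on both sides of the arrow, and the formal charges on S8 and O1 are gone on the right.

The product is `N#CC[C:6]1(CC#N)[S:8][O:1][CH:5]=[C:4]1c1ncco1`, whose ring runs through C6, S8, O1, C5 and C4. In it, C6 is a saturated carbon bearing the two cyanomethyl groups, S8 and C4. C4 still bears the oxazole ring, C5 still bears its hydrogen, and S8 stands between C6 and O1. At the saddle point, the reacting atoms form a ring of five atoms.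

Counted from the complex of the two partners, the energies are electronic, at B3LYP-D3(BJ)/def2-SVP in the gas phase; how far a bond has come is measured by the share made of its change in Wiberg bond order from end to end of the path. The barrier comes to 18.9 kcal/mol, the reaction energy to -60.5 kcal/mol. At the saddle point C6-C4 measures 2.41 Å (bond order 0.26) and O1-C5 measures 1.99 Å (bond order 0.37). 29%: so far, on the mean, the two forming bonds have come at the saddle point; over 405 steps of the class, computed alike, the median is 30%, and the middle eight tenths run from 28% to 31%: this step lies at the lower edge of that span, within a point of its end. Cut in two at their median reaction energy, -57.5 kcal/mol, these steps stand so: the more downhill half has its saddle points at a median of 29%, the other half at 30%: within a point of each other: in this class the two halves do not part; this step is of the more downhill half. Over 87 classes computed alike the classes' saddle points lie at a median of 27% in the most downhill third of the classes, by their median reaction energies (-107.9 kcal/mol to -31.5 kcal/mol), of 39% in the middle third and of 51% in the third at the uphill end (-9.5 kcal/mol to +39.7 kcal/mol); this step's class, at -57.5 kcal/mol, stands in the first third; for related steps textbooks know this direction, the more downhill the earlier the saddle point, as the Hammond postulate. Eight of ten or more of the steps of this step's class keep within 2 points of its median; allow for as much on a next step of the class. The def2-SVP basis is too small for the bonds of oxidised sulfur. On the same geometries the more reliable ωB97M-V/def2-TZVP gives this step a barrier of 26.6 kcal/mol and a reaction energy of -52.1 kcal/mol. At ωB97M-V/def2-TZVP the median reaction energy for this step's class would be about -50 kcal/mol in place of -57.5 kcal/mol.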